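Notes on `CC(=O)[C:3](C)=[N+:4]=[N-:2].COC(=O)C[C:7]#[C:5]C>>COC(=O)C[C:7]1=[C:5](C)[C@@:3](C)(C(C)=O)[N:4]=[N:2]1`: two new bonds to make, C3-C5 and N2-C7. None of the drawn bonds disappears outright. C3-N4 drops to a single bond. C5-C7 is a triple bond on the left and a double bond on the right.

The step drawn here, read from left to right, is a 1,3-dipolar cycloaddition of a diazo compound to an alkyne.

Reading the left side: C3 carries a methyl group and an acetyl group and is bonded to N4, with N2 at the end of the chain. C5 carries a methyl group, and C7 carries the methylene that leads to the methyl ester. So C3 gets joined to C5 and N2 to C7, and the product has a five-membered ring of C3, N4, N2, C7 and C5, with C3 as a stereocentre.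

At the saddle point the reacting atoms form a ring of five atoms, and the carbonyl group on C3 is s-trans, its oxygen on the side of its bond to C3 away from the double bond C3-N4. That structure and the minima on both sides were optimised at B3LYP-D3(BJ)/def2-SVP in the gas phase. Every other level here is a single point on those structures.

What I want to keep in mind: how high is the barrier at each level, and how far is each number from the one at the level of the optimisation? Convention for these notes: unless something else is named, barriers are counted from the separated molecules and given in electronic energy, in the gas phase, at B3LYP-D3(BJ)/def2-SVP. The optimisation level itself has a barrier that comes to 11.0 kcal/mol in electronic energy above the separated molecules at B3LYP-D3(BJ)/def2-SVP in the gas phase. Now the single points, level by level. The first one shows a barrier that comes to 21.7 kcal/mol in electronic energy above the separated molecules at B3LYP/def2-SVP//B3LYP-D3(BJ)/def2-SVP in the gas phase. The second gives a barrier that comes to 15.1 kcal/mol in electronic energy above the separated molecules at M06-2X/6-311+G(d,p)//B3LYP-D3(BJ)/def2-SVP in the gas phase. Then comes a barrier that comes to 14.7 kcal/mol in electronic energy above the separated molecules at PBE0-D3(BJ)/def2-TZVP//B3LYP-D3(BJ)/def2-SVP in the gas phase. The remaining name appears with two basis sets, first with a barrier that comes to 16.5 kcal/mol in electronic energy above the separated molecules at ωB97X-D/6-311+G(d,p)//B3LYP-D3(BJ)/def2-SVP in the gas phase, then with a barrier that comes to 14.7 kcal/mol in electronic energy above the separated molecules at ωB97X-D/def2-SVP//B3LYP-D3(BJ)/def2-SVP in the gas phase.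

Now the reaction energies, in the same order. The optimisation level has a -49.9 kcal/mol reaction energy in electronic energy between the separate, relaxed molecules of the two sides at B3LYP-D3(BJ)/def2-SVP in the gas phase. The single points start with a -39.3 kcal/mol reaction energy in electronic energy between the separate, relaxed molecules of the two sides at B3LYP/def2-SVP//B3LYP-D3(BJ)/def2-SVP in the gas phase. Next stands a -50.5 kcal/mol reaction energy in electronic energy between the separate, relaxed molecules of the two sides at M06-2X/6-311+G(d,p)//B3LYP-D3(BJ)/def2-SVP in the gas phase. Then I have a -52.9 kcal/mol reaction energy in electronic energy between the separate, relaxed molecules of the two sides at PBE0-D3(BJ)/def2-TZVP//B3LYP-D3(BJ)/def2-SVP in the gas phase. The final pair is a -53.4 kcal/mol reaction energy in electronic energy between the separate, relaxed molecules of the two sides at ωB97X-D/6-311+G(d,p)//B3LYP-D3(BJ)/def2-SVP in the gas phase and a -56.5 kcal/mol reaction energy in electronic energy between the separate, relaxed molecules of the two sides at ωB97X-D/def2-SVP//B3LYP-D3(BJ)/def2-SVP in the gas phase.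

Back to the barrier, this time as shifts against the optimisation level, same order again. Going from B3LYP-D3(BJ)/def2-SVP to B3LYP/def2-SVP//B3LYP-D3(BJ)/def2-SVP, in electronic energy in the gas phase, raises the barrier, counted from the separated molecules, by 10.7 kcal/mol. Next, going from B3LYP-D3(BJ)/def2-SVP to M06-2X/6-311+G(d,p)//B3LYP-D3(BJ)/def2-SVP, in electronic energy in the gas phase, raises the barrier, counted from the separated molecules, by 4.1 kcal/mol. For the third single point, going from B3LYP-D3(BJ)/def2-SVP to PBE0-D3(BJ)/def2-TZVP//B3LYP-D3(BJ)/def2-SVP, in electronic energy in the gas phase, raises the barrier, counted from the separated molecules, by 3.7 kcal/mol. Then, going from B3LYP-D3(BJ)/def2-SVP to ωB97X-D/6-311+G(d,p)//B3LYP-D3(BJ)/def2-SVP, in electronic energy in the gas phase, raises the barrier, counted from the separated molecules, by 5.5 kcal/mol. And for the final entry, going from B3LYP-D3(BJ)/def2-SVP to ωB97X-D/def2-SVP//B3LYP-D3(BJ)/def2-SVP, in electronic energy in the gas phase, raises the barrier, counted from the separated molecules, by 3.7 kcal/mol.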